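In the reaction `C1CC1[NH+:8](C1CC1)[BH3-:4].C[N:1]=[CH2:9]>>C1CC1[N:8](C1CC1)[BH2:4].C[NH:1][CH3:9]`, the nitrogen N8 carries two cyclopropyl groups, the hydrogen H8 and the boron B4, and B4 carries H4 beside two further hydrogens. Each cyclopropyl group is a three-membered carbon ring, and neither ring changes in the drawing. N8 bears a formal positive charge and B4 a formal negative one. The second molecule has a methyl group on N1 and a methylene end, C9, joined to N1 by a double bond. The step drawn here, read from left to right, is a transfer of two hydrogens from an amine borane to an imine. B4 and N8 are bonded to each other, so the two hydrogens leave neighbouring atoms. N1 and C9 are bonded to each other as well, so the two hydrogens arrive on neighbouring atoms. H8-N1 forms and H4-C9 forms; H8-N8 breaks and B4-H4 breaks. C9-N1 drops to a single bond, and the formal charges on N8 and B4 are gone in the products, `BN(C1CC1)C1CC1` and `CNC`.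

The saddle point of this step and the minima on both sides were optimised at B3LYP-D3(BJ)/def2-SVP, and every other level here is a single point on those geometries. Two such levels are B3LYP/6-31G(d) and M06-2X/6-311+G(d,p). What does going from the geometry's own level to each of them do to the barrier? How high is the barrier at each level? And what is the reaction energy at each? The setting, unless another is named: electronic energy, B3LYP-D3(BJ)/def2-SVP, the gas phase, with a barrier measured from the separated molecules.

The two single-point levels are taken in turn, with the shifts ahead of the barriers themselves. With B3LYP-D3(BJ)/def2-SVP as the reference, B3LYP/6-31G(d)//B3LYP-D3(BJ)/def2-SVP gives a barrier, counted from the separated molecules, that is 11.2 kcal/mol higher, in electronic energy in the gas phase. For the second of these levels, with B3LYP-D3(BJ)/def2-SVP as the reference, M06-2X/6-311+G(d,p)//B3LYP-D3(BJ)/def2-SVP gives a barrier, counted from the separated molecules, that is 5.6 kcal/mol higher, in electronic energy in the gas phase. For the saddle point that links these structures, the barrier in electronic energy above the separated molecules in the gas phase, always with the saddle point and the minima on both sides as optimised at B3LYP-D3(BJ)/def2-SVP, comes to 5.1 kcal/mol at B3LYP-D3(BJ)/def2-SVP, 16.3 kcal/mol at B3LYP/6-31G(d) and 10.7 kcal/mol at M06-2X/6-311+G(d,p).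

Now the reaction energies, in the same order of levels. Starting from the optimised minima, the calculation arrives at a -31.0 kcal/mol reaction energy at B3LYP-D3(BJ)/def2-SVP in the gas phase, in electronic energy, between the separate, relaxed molecules of the two sides. Next comes a -31.8 kcal/mol reaction energy at B3LYP/6-31G(d)//B3LYP-D3(BJ)/def2-SVP in the gas phase, in electronic energy, between the separate, relaxed molecules of the two sides. Closing the list is a -31.9 kcal/mol reaction energy at M06-2X/6-311+G(d,p)//B3LYP-D3(BJ)/def2-SVP in the gas phase, in electronic energy, between the separate, relaxed molecules of the two sides.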